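Let us look at the groups on the three labelled atoms of the step `CCC[C-:8]=[N+:6]=[C:3](C)O>>CCC[C:8]1=[N:6][C:3]1(C)O`. On the left, C8 carries a propyl chain and a formal negative charge. N6 stands in the middle of the row, with a formal positive charge and a double bond to each of its two neighbours, C8 and C3. C3 carries a methyl group and a hydroxyl group. We count neighbours: C8 has two and C3 has three on the left, while on the right C8 has three and C3 has four. The methyl group, the hydroxyl group and the propyl chain stay where they are on both sides, and no hydrogen moves.

C3 and C8 are the two ends of the row, so joining them closes a ring. The species drawn on the right holds a three-membered ring, and every atom in it is drawn without a formal charge. Reading the two drawings against each other, C3-C8 forms and C3-N6 drops to a single bond. C8 and N6 are drawn with a double bond on both sides.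

Two conventions go on the board now. Charges are IAO charges and bond orders are Wiberg bond orders in the IAO basis. The level is B3LYP-D3(BJ)/def2-SVP in the gas phase and the energies are given in electronic energy, unless something else is named; a barrier is counted from the minimum at the reactant end of the path.

We take the open questions one at a time, walking from the reactant end toward the product end. Where does the transition state lie? The transition state lies at 14% of the stretch of the path in which the bonds change. The bond to look at there is C3-C8: at 14% of the stretch of the path in which the bonds change the electronic energy at B3LYP-D3(BJ)/def2-SVP in the gas phase is 43.0 kcal/mol above the minimum at the reactant end of the path, with C3-C8 at 2.08 Å (bond order 0.39). How far has the bond change come at this saddle point? Judged by how far the bond change has come at the transition state, 24% (under 40% early, over 60% late), the transition state is early; the per cent of the stretch says where it lies on the way, which is another measure.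

We turn to the height of the saddle point. How high is the barrier? The calculation gives a 43.0 kcal/mol barrier in electronic energy above the minimum at the reactant end of the path at B3LYP-D3(BJ)/def2-SVP in the gas phase. Beside it stands a 38.2 kcal/mol barrier in electronic energy above the minimum at the reactant end of the path at ωB97M-V/def2-TZVP//B3LYP-D3(BJ)/def2-SVP in the gas phase. The path runs in one stage.

Back on the path, we keep our eyes on the new bond. At what place in the stretch is C3-C8 half changed? C3-C8 is half changed at 39% of the stretch of the path in which the bonds change.

Now we look again at the pair C3 and C8. At 72% of the stretch of the path in which the bonds change the electronic energy at B3LYP-D3(BJ)/def2-SVP in the gas phase is 30.7 kcal/mol above the minimum at the reactant end of the path, with C3-C8 at 1.59 Å (bond order 0.83). The point at 72% of that stretch is not the path's end: its energy stands 39.7 kcal/mol above the minimum at the product end of the path. The step has a reaction energy of -9.0 kcal/mol in electronic energy between the minima at the two ends of the path at B3LYP-D3(BJ)/def2-SVP in the gas phase. On the same geometries the more reliable ωB97M-V/def2-TZVP gives this step a reaction energy of -16.5 kcal/mol.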